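`C1CCC(/[CH:6]=[CH:8]\[CH2:3][O:5][C:4]#[N:2])C1>>C1CCC([C@@H:6]([N:2]=[C:4]=[O:5])[CH:8]=[CH2:3])C1`

`COc1cccc(/[CH:6]=[CH:8]\[CH2:3][O:5][C:4]#[N:2])c1>>COc1cccc([C@@H:6]([CH:8]=[CH2:3])[N:2]=[C:4]=[O:5])c1`

The pair shown is made of two reactions of a single class: from left to right as drawn, a [3,3]-sigmatropic rearrangement of an allylic cyanate or thiocyanate to an isocyanate or isothiocyanate each time.

Both the cyclopentyl member and the 3-methoxyphenyl member are built on the same six labelled atoms: C6, C8, C3, O5, C4 and N2. On the left-hand side of each reaction stands an allylic cyanate: C6 is double-bonded to C8, C8 is joined to the methylene carbon C3, C3 carries O5, and O5 carries C4, which is triply bonded to N2. On the right-hand side stands an isocyanate, with its nitrogen N2 on C6 and a terminal vinyl group, C8 and C3, also on C6. The new bond is N2-C6, and O5-C3 is lost. C3-C8 rises to a double bond, C8-C6 drops to a single bond, and C4-O5 rises to a double bond. N2-C4 is triple on the left-hand side and double on the right-hand side. The one group that is changed stands on C6: a saturated five-membered ring in the cyclopentyl member, and a benzene ring with a methoxy group meta to C6 in the 3-methoxyphenyl member. C6 is an atom whose bonds change, so on each side the group sits directly on such an atom, through one ring carbon.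

Lower means further towards the negative; at 1.0 kcal/mol or less apart, two reaction energies are too close to call; neither the kind of energy nor the level changes: each number is an electronic reaction energy at B3LYP-D3(BJ)/def2-SVP; both reaction energies are defined alike: the difference between the reactant and the product, each at its lowest located minimum, with the left-hand side subtracted; the four numbers rest on the structures optimised in the gas phase.

The cyclopentyl member has a reaction energy of -30.2 kcal/mol in the gas phase, the 3-methoxyphenyl member one of -26.1 kcal/mol; the two differ by 4.1 kcal/mol, with the cyclopentyl member the lower.

The reaction energies in a conductor-like polarizable continuum model of toluene are -28.6 kcal/mol (the cyclopentyl member) and -25.2 kcal/mol (the 3-methoxyphenyl member); the cyclopentyl member's reaction energy is the lower of the two, by 3.4 kcal/mol.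

Run the 3-methoxyphenyl member's reaction forwards and the cyclopentyl member's backwards, on paper: the energy of that exchange is the 3-methoxyphenyl member's reaction energy less the cyclopentyl member's.

Between the gas phase and the conductor-like model of toluene the shifts in reaction energy are +1.6 kcal/mol for the cyclopentyl member, +0.9 kcal/mol for the 3-methoxyphenyl member: the difference goes from +4.1 kcal/mol to +3.4 kcal/mol, a change of 0.7 kcal/mol.

In this class, where 205 pairs of 147 reactions are counted, one reaction energy shifts by 1.5 kcal/mol and a pair's difference by 0.2 kcal/mol (median sizes); in eight pairs out of ten the difference changes by 0.5 kcal/mol at most; a lower member is named in the gas phase in 151 pairs; in the conductor-like model of toluene that member stays lower in 143, gives way in none, and the call is too close in 8; this pair is part of that count.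

In the case of one more pair from this class, take the difference in the conductor-like model of toluene to be its value in the gas phase: within 0.5 kcal/mol of that value eight times out of ten; of the 151 ranked pairs the ranking survives in 143; single reaction energies are shifted at least twice as much, 1.5 kcal/mol against 0.2 kcal/mol in the median; the accuracy of the continuum model is not what these counts test.

Carried over unchanged, this pair's difference would be off by 0.7 kcal/mol, outside the 0.5 kcal/mol allowed; and the cyclopentyl member keeps the lower reaction energy from the gas phase to the conductor-like model of toluene.

How often such an estimate holds was counted on some computed cases of the class; for further cases it may hold less often.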